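Two bonds have to be made in `C/[N:2]=[N+:7](\C)[N-:9]c1ccccc1.CS[C:5]#[CH:8]>>CS[C:5]1=[CH:8][N:9](c2ccccc2)[N:7](C)[N:2]1C`: N2-C5 and N9-C8. Nothing breaks outright. N2-N7 drops to a single bond and C5-C8 drops to a double bond, while N7-N9 is drawn single on both sides.

Take the nitrogen chain of `C/[N:2]=[N+:7](\C)[N-:9]c1ccccc1` atom by atom. It runs N2, N7, N9. N2 carries a methyl group and is drawn with a double bond to N7. N7 carries the other methyl group and the formal positive charge. N9 carries the phenyl group and the formal negative charge. The two ends of the chain, N2 and N9, are the atoms that take up the new bonds, and N7 in the middle takes up none.

In `CS[C:5]#[CH:8]` the triple bond joins C5, which bears the methylthio group, to C8, which bears the hydrogen. Each of these carbons takes up one new bond. The reaction as drawn pairs N2, with its methyl group, with the sulfur-bearing C5, and N9, with its phenyl group, with C8, the carbon that bears the hydrogen.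

These pairings lead to `CS[C:5]1=[CH:8][N:9](c2ccccc2)[N:7](C)[N:2]1C`. There N2, N7, N9, C8 and C5 make up a five-membered ring. The ring keeps one double bond, between C5 and C8, with the methylthio group on C5 and the hydrogen on C8. The three nitrogens stand in a row of single bonds, each with its own substituent: methyl on N2, methyl on N7, phenyl on N9. The formal charges of the chain are gone, and the product as drawn carries none.

Between the two ends of the step lies one saddle point, at which the reacting atoms form a ring of five atoms. Both new bonds belong to this one step. What remains to ask is how high that saddle point stands.

Energies are electronic, at B3LYP-D3(BJ)/def2-SVP; the barrier is counted from the complex of the two partners; each number in a solvent rests on single points at the gas-phase geometries and is set against the gas phase; 0.5 kcal/mol or less counts as about the same. For this step the calculation gives a barrier of 22.2 kcal/mol in the gas phase. In the conductor-like model acetonitrile raises the barrier by 0.8 kcal/mol and toluene raises it by 0.5 kcal/mol: the second counts as about the same as in the gas phase. In SMD acetonitrile raises the barrier by 0.4 kcal/mol and toluene lowers it by 0.1 kcal/mol: both count as about the same as in the gas phase. The two continuum models part most for toluene: SMD gives a barrier 0.6 kcal/mol lower than the conductor-like model. By charge is meant the IAO charge. The labelled atoms are the three nitrogens N2, N7 and N9 of the chain and the two carbons C5 and C8 of the triple bond; at them N2-C5 and N9-C8 form, N2-N7 drops to a single bond and C5-C8 drops to a double bond. Signs aside, the labelled atoms bear 0.28 e less charge at the transition state than at the reactant end of the path. Take 100 steps computed alike whose labelled atoms bear over 0.10 e less charge, signs aside, at the transition state: acetonitrile in the conductor-like model lowers the barrier in 31 of them, leaves it about the same in 35 and raises it in 34; this step is among the 34 with the higher barrier; in SMD acetonitrile leaves this step's barrier about the same.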